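What is the barrier for the addition of `C[CH:2]=[C:7]=O` to the aldehyde `[O:9]=[CH:8]C1CCC1`, and how does that one number depend on the way it is computed?

Two bonds have to be made. C2-C8 forms between the methyl-bearing end of the cumulated system and the carbonyl carbon of the aldehyde, and C7-O9 forms between the central carbon of that system and the aldehyde oxygen. No bond breaks outright: C2-C7 drops to a single bond, and C8-O9 drops to a single bond. The oxygen already on C7 stays there as a carbonyl oxygen, the methyl group stays on C2, and the cyclobutane ring stays on C8. The drawn product `C[C@@H]1C(=O)O[C@@H]1C1CCC1` has a four-membered ring with one oxygen in it, and it carries the cyclobutane ring as a substituent.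

Three things are open. How high does the saddle point of this step lie? What happens to that height when the same geometries are taken to other levels of theory? And what does a continuum solvent do to it?

The height needs a convention before it can be stated. Barriers are counted from the separated molecules; unless something else is named they are given in electronic energy, in the gas phase, at ωB97M-V/def2-TZVP//B3LYP-D3(BJ)/def2-SVP. Under that convention the calculation assigns the step a 22.6 kcal/mol barrier in electronic energy above the separated molecules at ωB97M-V/def2-TZVP//B3LYP-D3(BJ)/def2-SVP in the gas phase.

That figure is one of several for one and the same saddle point. On the geometries optimised at B3LYP-D3(BJ)/def2-SVP, the saddle point's and those of the minima on both sides, the barrier in electronic energy above the separated molecules in the gas phase comes to 18.6 kcal/mol at B3LYP-D3(BJ)/def2-SVP, 22.9 kcal/mol at B3LYP/6-31G(d), 21.7 kcal/mol at B3LYP-D3(BJ)/def2-TZVP, 23.7 kcal/mol at M06-2X/def2-TZVP and 22.6 kcal/mol at ωB97M-V/def2-TZVP.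

Each of these can also be read against the level that produced the geometries, and three such comparisons are on hand. For the first of them, in electronic energy in the gas phase, the change from B3LYP-D3(BJ)/def2-SVP to B3LYP/6-31G(d)//B3LYP-D3(BJ)/def2-SVP raises the barrier, counted from the separated molecules, by 4.3 kcal/mol. For the second, in electronic energy in the gas phase, the change from B3LYP-D3(BJ)/def2-SVP to B3LYP-D3(BJ)/def2-TZVP//B3LYP-D3(BJ)/def2-SVP raises the barrier, counted from the separated molecules, by 3.1 kcal/mol. In the third, in electronic energy in the gas phase, the change from B3LYP-D3(BJ)/def2-SVP to M06-2X/def2-TZVP//B3LYP-D3(BJ)/def2-SVP raises the barrier, counted from the separated molecules, by 5.1 kcal/mol.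

The last of the three open questions comes now. To begin with, going from the gas phase to a conductor-like polarizable continuum model of acetonitrile at B3LYP-D3(BJ)/def2-SVP, in electronic energy, moves the barrier, counted from the separated molecules, by 0.4 kcal/mol, which counts as about the same. Next, going from the gas phase to the SMD (solvation model based on density) continuum model of acetonitrile at B3LYP-D3(BJ)/def2-SVP, in electronic energy, moves the barrier, counted from the separated molecules, by 0.0 kcal/mol, which counts as about the same. Then, going from the gas phase to a conductor-like polarizable continuum model of toluene at B3LYP-D3(BJ)/def2-SVP, in electronic energy, moves the barrier, counted from the separated molecules, by 0.3 kcal/mol, which counts as about the same. Finally, going from the gas phase to the SMD (solvation model based on density) continuum model of toluene at B3LYP-D3(BJ)/def2-SVP, in electronic energy, moves the barrier, counted from the separated molecules, by 0.4 kcal/mol, which counts as about the same.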